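Reaction as drawn, for the difluoromethyl case: `C/[CH:9]=[CH:7]/[CH:8]=[CH:5]/C.FC(F)[CH:2]=[O:6]>>C[C@@H:9]1[CH:7]=[CH:8][C@H:5](C)[O:6][C@H:2]1C(F)F`. Read the groups off first. The diene is `C/[CH:9]=[CH:7]/[CH:8]=[CH:5]/C`, with a methyl group on each end carbon, C9 and C5; the inner carbons C7 and C8 carry only hydrogen. The partner is the aldehyde `[O:6]=[CH:2]C(F)F`, where C2 is the carbonyl carbon and O6 its oxygen. The second member swaps in `[O:6]=[CH:2]c1cccc(F)c1`. The difluoromethyl group gives way to a 3-fluorophenyl ring, and nothing else differs. Note where the swap sits: directly on C2, an atom that gains a bond. C9-C2 forms at that carbon, and C5-O6 forms at the other end of the carbonyl. C2-O6, C7-C9 and C5-C8 drop to single bonds, C7-C8 rises to a double bond, and a six-membered ring containing O6 closes.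

What should the swap do? The forecaster reasoned that the difluoromethyl group would pull density out of the carbonyl and make C2 more electrophilic. It reasoned that the aryl ring would stabilize its aldehyde by conjugation, and that this conjugation would be lost as the new bond forms at C2. The ring fluorine was thought to withdraw only weakly. The forecaster concluded that the difluoromethyl member would have the lower barrier, and it guessed a figure for the gap.

The setting, unless another is named: electronic energy, ωB97M-V/def2-TZVP//B3LYP-D3(BJ)/def2-SVP, the gas phase, with a barrier measured from the separated molecules. Each member's transition state is the exo one; the endo paths are not compared here. The blind forecast that the difluoromethyl member would have the lower barrier holds: the barrier in electronic energy above the separated molecules at ωB97M-V/def2-TZVP//B3LYP-D3(BJ)/def2-SVP in the gas phase for the difluoromethyl member, 18.8 kcal/mol, is lower than that for the 3-fluorophenyl member, 24.3 kcal/mol. On the size of the gap, the blind forecast of 7.0 kcal/mol for the gap by which the difluoromethyl member would lie below the other, both barriers taken in electronic energy above the separated molecules at ωB97M-V/def2-TZVP//B3LYP-D3(BJ)/def2-SVP in the gas phase, came out 1.5 kcal/mol too large, which counts as a hit. Going from one member to the other, the barrier in electronic energy above the separated molecules at ωB97M-V/def2-TZVP//B3LYP-D3(BJ)/def2-SVP in the gas phase of the 3-fluorophenyl member lies 5.5 kcal/mol above that of the difluoromethyl member.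

Now the two transition states. By bond order is meant the Wiberg bond order in the IAO basis, by charge the IAO charge, at B3LYP-D3(BJ)/def2-SVP. The swap is on C2, so C9-C2 is the bond to ask about, and then its partner C5-O6. At the transition state of the 3-fluorophenyl member, C9-C2 and C5-O6 are about equally far along. On how evenly the bonds change, the synchronicity at the transition state of the 3-fluorophenyl member, 0.98, is larger than that at the transition state of the difluoromethyl member, 0.85.

How far have the new bonds come? The two forming bonds have made 39% of their change in bond order on average at the transition state of the difluoromethyl member, while the two forming bonds have made 44% of their change in bond order on average at the transition state of the 3-fluorophenyl member. Placed on the path, the transition state of the difluoromethyl member is early, and the transition state of the 3-fluorophenyl member is central.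

Charges next, starting at the carbon that carries the swap. The calculation has C2 with a charge of 0.11 e at the transition state of the difluoromethyl member, beside C2 with a charge of 0.13 e at the transition state of the 3-fluorophenyl member. For the other reacting atoms, the two members are about the same in the charge on C9, the charge on C5 and the charge on O6, all at the transition state.

Where does each step end? Between the relaxed molecules, the reaction energy in electronic energy between the separate, relaxed molecules of the two sides at ωB97M-V/def2-TZVP//B3LYP-D3(BJ)/def2-SVP in the gas phase for the difluoromethyl member, -32.5 kcal/mol, is lower than that for the 3-fluorophenyl member, -24.0 kcal/mol.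

Last comes a second pair of barriers: the barrier in electronic energy above the separated molecules at B3LYP-D3(BJ)/def2-SVP in the gas phase for the difluoromethyl member, 11.2 kcal/mol, is lower than that for the 3-fluorophenyl member, 19.3 kcal/mol.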